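Bonds to make and break in `C=CC[N+:3](=[CH2:4])[O-:5].c1csc([C:9]#[CH:2])c1>>C=CC[N:3]1[CH2:4][CH:2]=[C:9](c2cccs2)[O:5]1`: C4-C2 forms and O5-C9 forms, and those are the two new bonds. Nothing is marked as breaking outright. C4-N3 drops to a single bond and C2-C9 drops from triple to double.

Now each partner as drawn. The nitrone `C=CC[N+:3](=[CH2:4])[O-:5]` has N3 with the formal plus charge and O5 with the formal minus charge. C4 is a methylene end, double-bonded to N3. N3 also carries an allyl group, and its terminal alkene looks the same on both sides of the arrow, so it is a spectator in the drawing.

The alkyne `[CH:2]#[C:9]c1cccs1` is terminal: C2 bears the hydrogen and C9 bears the thiophene ring, attached through the ring carbon next to sulfur.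

Pairing matters here. The labels join C4 to C2 and O5 to C9, so the thiophene-bearing carbon ends up bonded to oxygen, and the hydrogen-bearing carbon ends up bonded to the methylene carbon.

Walk around the product `C=CC[N:3]1[CH2:4][CH:2]=[C:9](c2cccs2)[O:5]1`: N3, C4, C2, C9, O5, and back to N3. That is a five-membered ring holding one nitrogen and one oxygen bonded to each other, with a ring double bond between C2 and C9. The formal charges are gone, and N3 is a neutral nitrogen with three single bonds, to C4, O5 and the allyl group. C4 is now a ring methylene between N3 and C2.

At the transition state the reacting atoms form a ring of five atoms.

So what does it cost to get there, and how far does that cost shift from one setting to the next?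

Each number in a solvent rests on single points at the gas-phase geometries, in electronic energy at B3LYP-D3(BJ)/def2-SVP, and is set against the gas phase; the barrier is counted from the complex of the two partners; up to 0.5 kcal/mol counts as about the same.

The calculation gives this step a barrier of 15.0 kcal/mol in the gas phase.

In the conductor-like model acetonitrile raises the barrier by 0.2 kcal/mol and toluene raises it by 0.2 kcal/mol: both count as about the same as in the gas phase.

In SMD acetonitrile lowers the barrier by 0.1 kcal/mol and toluene leaves it unchanged to the tenth of a kcal/mol: both count as about the same as in the gas phase.

For each solvent the two continuum models, the conductor-like one and SMD, give barriers within 0.5 kcal/mol of each other.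

The charges are IAO charges.

The labelled atoms are, as drawn, N3, C4 and O5 of the nitrone and C2 and C9 of the alkyne; at them C4-C2 and O5-C9 form, C4-N3 drops to a single bond, C2-C9 drops to a double bond, and N3-O5 is drawn single on both sides.

At the transition state the labelled atoms bear 0.25 e less charge, signs aside, than at the reactant end of the path.

Take 100 steps computed alike whose labelled atoms bear over 0.10 e less charge, signs aside, at the transition state: acetonitrile in the conductor-like model lowers the barrier in 31 of them, leaves it about the same in 36 and raises it in 33; this step is among the 36 with about the same barrier; in SMD acetonitrile leaves this step's barrier about the same.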